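`CC[C:8]#[N+:9][CH2-:6].CS/[CH:3]=[CH:7]/C`

Two bonds have to be made, C8-C7 and C6-C3, and no bond has to break outright in this reaction: `CC[C:8]#[N+:9][CH2-:6].CS/[CH:3]=[CH:7]/C>>CC[C:8]1=[N:9][CH2:6][C@H:3](SC)[C@H:7]1C`. I take the left side apart. One partner is `[CH2-:6][N+:9]#[C:8]CC`. Its chain runs from the ethyl group on C8 through N9 to the methylene end C6. N9 carries the formal positive charge, C6 the formal negative charge. C8 is triply bonded to N9 as drawn. The other partner is `C/[CH:7]=[CH:3]/SC`. C3 bears the methylthio group, C7 bears the methyl group, and the two carbons share a double bond. Now the right side. The product is `CC[C:8]1=[N:9][CH2:6][C@H:3](SC)[C@H:7]1C`, with a five-membered ring. I trace it atom by atom: C8, N9, C6, C3, C7, and back to C8. C8 is now doubly bonded to N9. C7-C3 drops to a single bond. Each end of the three-atom chain picks up one alkene carbon: C6 goes to C3, C8 goes to C7.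

The step drawn here, read from left to right, is a 1,3-dipolar cycloaddition of a nitrile ylide to an alkene.

That settles the drawing. I still need the terms for what comes next. Unless something else is named, an energy here is an electronic energy at B3LYP-D3(BJ)/def2-SVP in the gas phase and a barrier is counted from the complex of the two partners. The bond orders are of Wiberg's kind, in the IAO basis and the charges are IAO charges.

I watch two pairs of atoms along the path, C8 with C7 and C6 with C3. For those pairs, the point at 26% of the stretch of the path in which the bonds change has an electronic energy at B3LYP-D3(BJ)/def2-SVP in the gas phase of 11.7 kcal/mol above the complex of the two partners, with 2.45 Å for C8-C7 (bond order 0.15), 2.69 Å for C6-C3 (0.13).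

Where does the transition state lie? The transition state lies at 39% of the stretch of the path in which the bonds change. How high does it stand? The calculation gives a barrier of 13.1 kcal/mol at B3LYP-D3(BJ)/def2-SVP in the gas phase, in electronic energy, above the complex of the two partners. Right beside it stands a barrier of 14.2 kcal/mol at ωB97M-V/def2-TZVP//B3LYP-D3(BJ)/def2-SVP in the gas phase, in electronic energy, above the complex of the two partners.

Which of the two new bonds has come further at the transition state? C8-C7 and C6-C3 are about equally far along at the transition state. And how far have they come there in bond order? The two forming bonds have made 26% of their change in bond order at the transition state, on average: by that measure (under 40% early, over 60% late) it is early; where it lies on the way, in per cent of the stretch, is another measure.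

I move on past that spot. Do C8-C7 and C6-C3 change one after the other, or side by side? Along the path C8-C7 and C6-C3 change together. Where does each of them reach its midpoint? C8-C7 has made half of its change by 54% of the stretch of the path in which the bonds change, and C6-C3 has made half of its change by 55% of that stretch. The path runs in one stage.

Now C8-C7 and C6-C3 once more: the point at 100% of the stretch of the path in which the bonds change has an electronic energy at B3LYP-D3(BJ)/def2-SVP in the gas phase of 44.7 kcal/mol below the complex of the two partners, with 1.70 Å for C8-C7 (bond order 0.92), 1.67 Å for C6-C3 (0.94). The path goes on beyond the point at 100% of that stretch: the energy there is still 18.2 kcal/mol above the minimum at the product end of the path. The step as drawn comes with a reaction energy of -62.9 kcal/mol at B3LYP-D3(BJ)/def2-SVP in the gas phase, in electronic energy, between the minima at the two ends of the path. This step's reaction energy is better taken from ωB97M-V/def2-TZVP, which on the same geometries gives -71.7 kcal/mol.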